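`COC(=O)c1ccc([C:3](=O)[O:7]/[CH:5]=[CH:8]\[C:1](C)=[O:6])cc1>>COC(=O)c1ccc([C:3](=O)[O:6]/[C:1](C)=[CH:8]\[CH:5]=[O:7])cc1`

`C[C:1](=[O:6])/[CH:8]=[CH:5]\[O:7][CH:3]=O>>C/[C:1]([O:6][CH:3]=O)=[CH:8]/[CH:5]=[O:7]`

One class holds both reactions shown: taken from left to right as drawn, either one is a 1,5-shift of an acyl group between the two oxygens of an enol ester of a 1,3-dicarbonyl compound.

The single change between the two structures is the group on C3: the 4-(methoxycarbonyl)phenyl member carries a 4-(methoxycarbonyl)phenyl group there, the hydrogen member a hydrogen atom. On the left-hand side of each reaction stands an enol ester whose acyl carbon C3 is attached through O7 to the alkene carbon C5; from C5 the chain runs through C8 to the ketone carbon C1, which bears a methyl group and the oxygen O6. On the right-hand side stands the isomeric enol ester: the acyl carbon C3 is attached through O6 to the alkene carbon C1, and from C1 the chain runs through C8 to the aldehyde carbon C5, which bears the oxygen O7. O6-C3 forms and O7-C3 breaks. C1-C8 rises to a double bond and C5-O7 rises to a double bond. O6-C1 drops to a single bond and C8-C5 drops to a single bond. On each side the varied group is bonded directly to C3, itself an atom whose bonds change. In the 4-(methoxycarbonyl)phenyl member a ring carbon is the atom bonded to C3, and the methoxycarbonyl group stands para to that ring carbon.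

Two reaction energies within 1.0 kcal/mol of each other are too close to call; otherwise the more negative one is named as the lower; one definition serves both members: right-hand side less left-hand side, taken between the reactant and the product, each at its lowest located minimum; gas phase and electronic energy are common to the four reaction energies; the same structures, those optimised at B3LYP-D3(BJ)/def2-SVP, are used at both levels.

At B3LYP-D3(BJ)/def2-SVP the 4-(methoxycarbonyl)phenyl member shows a reaction energy of 3.6 kcal/mol, the hydrogen member one of 2.7 kcal/mol; with a difference of 0.9 kcal/mol no lower member is named.

The reaction energies at ωB97M-V/def2-TZVP are 5.5 kcal/mol (the 4-(methoxycarbonyl)phenyl member) and 2.7 kcal/mol (the hydrogen member); the two differ by 2.8 kcal/mol, with the hydrogen member the lower.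

Run the hydrogen member's reaction forwards and the 4-(methoxycarbonyl)phenyl member's backwards, on paper: the energy of that exchange is the hydrogen member's reaction energy less the 4-(methoxycarbonyl)phenyl member's.

Between B3LYP-D3(BJ)/def2-SVP and ωB97M-V/def2-TZVP the shifts in reaction energy are +1.9 kcal/mol for the 4-(methoxycarbonyl)phenyl member, 0.0 kcal/mol for the hydrogen member; the difference was -0.9 kcal/mol and becomes -2.8 kcal/mol: a change of 1.9 kcal/mol.

The count for this class covers 310 pairs built from 234 reactions: 0.3 kcal/mol is the median size of a difference's change, 0.3 kcal/mol that of a reaction energy's shift; in eight pairs out of ten the change is 0.8 kcal/mol or less; of 83 pairs with a lower member at B3LYP-D3(BJ)/def2-SVP, that member is still the lower at ωB97M-V/def2-TZVP in 56, the other one in none, and the call is too close in 27; this pair was itself counted.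

In the case of one more pair from this class, the difference at ωB97M-V/def2-TZVP can be put equal to the one at B3LYP-D3(BJ)/def2-SVP, a rule that is off by 0.8 kcal/mol or less eight times out of ten; the ranking is kept in 56 of 83 ranked pairs; in this class one reaction energy alone shifts no more than a difference changes: 0.3 kcal/mol against 0.3 kcal/mol in the median; the 0.8 kcal/mol reflects how the differences scatter, not how accurate either level is.

In this pair the difference changes by 1.9 kcal/mol, outside the rule's 0.8 kcal/mol; no ranking can be given at B3LYP-D3(BJ)/def2-SVP; at ωB97M-V/def2-TZVP the hydrogen member is the lower.

How often such an estimate holds was counted on some computed cases of the class; for further cases it may hold less often.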